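Put yourself where the forecaster stood. It could see the structures, the bonds that change, the level, the medium and what was being asked; it could see no number from the calculation. The step in front of you is `COC(=O)c1ccc([CH2:6][S:7][S@@:5](C)=[O:8])cc1>>COC(=O)c1ccc([CH:6]=[S:7])cc1.C[S:5][OH:8]`. As drawn, from left to right, this step is a syn elimination of a thiosulfinate over five centres, giving a thiocarbonyl compound and a sulfenic acid.

What can you read off the drawing? On the left, C6 is a benzylic carbon that bears H6 and is joined to S7. S7 is bonded to S5, and S5 carries a methyl group and O8. The ester group stands para to that side chain on the ring. Which bonds must change? H6-C6 breaks, S7-S5 breaks and H6-O8 forms. In the products, C6 and S7 are joined by a double bond, S5-O8 has dropped from a double to a single bond, and the former H6 sits on O8 of the sulfenic acid. At the transition state the reacting atoms H6, C6, S7, S5 and O8 form a ring of five atoms.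

So what would somebody make of this with no computer at hand? The forecaster pictured a relative of the sulfoxide elimination, with a sulfur-sulfur bond breaking in place of a carbon-sulfur bond. The forecaster reasoned that this bond would be comparatively weak and long, and that this should lower the barrier relative to the sulfoxide case. The forecaster also reasoned that the benzylic position would make H6-C6 easier to break, since the forming double bond would conjugate with the ring. The sulfinyl oxygen was thought to be a good acceptor for the hydrogen. The barrier should therefore stand below that of a typical sulfoxide elimination.

What about the geometry? The forecaster assumed a hydrogen transfer roughly midway, with H6-O8 still stretched beyond its final value. The sulfur-sulfur bond was thought to extend easily, so it should be substantially broken at the saddle point. The forecaster concluded that bond making and bond breaking would each be about midway, with the transition state sitting centrally between reactant and product.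

Now to the calculation. What follows is electronic energy at ωB97X-D/def2-TZVP on geometries from B3LYP-D3(BJ)/def2-SVP in the gas phase wherever nothing else is named, with each barrier counted from the reactant at its lowest located minimum. Start with the balance of the whole step, which is a reaction energy in electronic energy between the separate, relaxed molecules of the two sides at ωB97X-D/def2-TZVP//B3LYP-D3(BJ)/def2-SVP in the gas phase that comes to 20.2 kcal/mol. And how high is the pass? The climb comes out as a 25.9 kcal/mol barrier in electronic energy above the reactant at its lowest located minimum at ωB97X-D/def2-TZVP//B3LYP-D3(BJ)/def2-SVP in the gas phase. The blind forecast of 27.0 kcal/mol for the barrier in electronic energy above the reactant at its lowest located minimum at ωB97X-D/def2-TZVP//B3LYP-D3(BJ)/def2-SVP in the gas phase came out 1.1 kcal/mol too high, which counts as a hit.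

Next, the structure of that pass. By bond order is meant the Wiberg bond order in the IAO basis, by charge the IAO charge, at B3LYP-D3(BJ)/def2-SVP. Take the oxygen end of the hydrogen transfer. The path ends with H6-O8 at 0.98 Å at the product end of the path, and it passes through H6-O8 at 1.24 Å at the transition state. The forecast of 1.30 Å for H6-O8 came out 0.06 Å too long, which counts as a hit.

And the carbon end of the same transfer? Here the path opens with H6-C6 at 1.10 Å at the reactant end of the path and goes on to H6-C6 at 1.36 Å at the transition state. Turn now to the sulfur-sulfur bond. You start from S7-S5 at 2.23 Å at the reactant end of the path and arrive at S7-S5 at 2.54 Å at the transition state. The forecast of 2.60 Å for S7-S5 came out 0.06 Å too long, which counts as a hit.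

How far have the bonds come at the saddle point? Around the hydrogen, the optimised structure has H6-O8 with a bond order of 0.44 and H6-C6 with a bond order of 0.44. At the transition state, H6-C6 and H6-O8 are about equally far along, and along the path H6-C6 and H6-O8 change together. On the sulfur side you find S7-S5 with a bond order of 0.45 at the transition state. The bond order of H6-C6 at the transition state, 0.44, and that of S7-S5, 0.45, are about the same. The remaining two bonds of the ring carry C6-S7 with a bond order of 1.30 at the transition state and S5-O8 with a bond order of 1.11.

What do the charges do? Look at the sulfur that carries the oxygen: the path opens with a charge of 0.96 e on S5 at the reactant end of the path and passes through a charge of 0.72 e on S5 at the transition state. For its oxygen partner, the same two points give a charge of -0.80 e on O8 at the reactant end of the path and a charge of -0.65 e on O8 at the transition state.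

Now put the three reacting bonds on one scale. H6-O8 has covered 52% of the way to its product bond order, H6-C6 has covered 54% of the way to its product bond order, and S7-S5 has covered 47% of the way to its product bond order. On average the three forming and breaking bonds stand at 51% of their change in bond order, and the path has a single stage. The blind forecast that the transition state would be central holds: the transition state is central.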